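Which bonds have to be made and broken in `N#Cc1cccc(C[N+:5]([B-:2](F)(F)[CH2:4][CH:9]=[CH2:1])=[CH2:8])c1>>N#Cc1cccc(C[N:5]([B:2](F)F)[CH2:8][CH2:1][CH:9]=[CH2:4])c1`? The new bond is C1-C8, between the terminal methylene carbon of the allyl group and the methylene carbon on nitrogen. The bond that is lost is C4-B2, which joins the allyl group to boron.

The step drawn here, read from left to right, is a transfer of the allyl group from boron to the imine carbon within the adduct of an allylborane with an imine, over a ring of six, giving an aminoborane.

What stands on the left? It is one molecule, `[CH2:1]=[CH:9][CH2:4][B-:2](F)(F)[N+:5](=[CH2:8])Cc1cccc(C#N)c1`, neutral overall, with a formal positive charge on N5 and a formal negative charge on B2.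

What sits at the reacting atoms? B2 bears two fluorines. N5 bears a benzyl group whose ring has a cyano group in the meta position. C8 and C1 are both methylene ends, with two hydrogens each.

Which atoms make up the ring? It runs through B2, C4, C9, C1, C8 and N5, and C1-C8 is the bond that closes it.

What becomes of the other drawn bonds in that ring? N5-C8 drops to a single bond, C1-C9 drops to a single bond, and C9-C4 rises to a double bond.

What stands on the right? It is again one molecule, `[CH2:4]=[CH:9][CH2:1][CH2:8][N:5](Cc1cccc(C#N)c1)[B:2](F)F`, and it has no formal charges. A chain of four carbons hangs from N5, running through C8, C1 and C9 to C4, with its double bond at the far end, between C9 and C4.

In this class one molecule becomes another; each reaction energy is the difference between the reactant and the product, each at its lowest located minimum: what the product side has, less what the reactant side has; a single level serves throughout, B3LYP-D3(BJ)/def2-SVP in the gas phase, for geometries and harmonic frequencies too; each species counts as an ideal gas at 1 atm, 298.15 K; what is called the entropy term is minus the temperature times the change of entropy: plus where entropy is lost, minus where it is gained.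

This step's reaction energy is -25.5 kcal/mol in electronic energy and -23.6 kcal/mol in free energy: a correction of +1.9 kcal/mol.

+0.1 kcal/mol is the entropy term by itself: with the count of molecules unchanged, translation carries over and rotation nearly so; zero-point energy and thermal enthalpy make up the other +1.8 kcal/mol of the correction.

Leaving the class aside and counting all 17,607 computed steps in which one molecule becomes another, none larger than 26 non-hydrogen atoms, the median correction is +0.1 kcal/mol, four in five from -1.6 kcal/mol to +3.1 kcal/mol; for any such step of a class not counted here the rule by the count of molecules lets the electronic reaction energy stand as the estimate; margin 3.0 kcal/mol.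

Taken by itself, this class has 192 counted steps with a median correction of +1.5 kcal/mol, and +0.5 kcal/mol to +2.6 kcal/mol holds four in five; this step's own correction lies inside that range.

For a further step of the class: add 1.5 kcal/mol to its electronic reaction energy to obtain the one in free energy; margin 1.1 kcal/mol (how far that range reaches from its median: at least four in five of the counted steps stay within that margin); it is the correction's spread that the margin measures: how accurate the reaction energy is at this level is another matter; the class's margin, 1.1 kcal/mol, is more than half of its median correction's 1.5 kcal/mol: the class's rule tells the sign of the correction rather than its size.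

This step by the count of molecules: -25.5 kcal/mol unchanged, against -23.6 kcal/mol from the calculation, a gap of 1.9 kcal/mol, inside the count's margin of 3.0 kcal/mol.

By the class's median, -25.5 kcal/mol plus 1.5 kcal/mol, the estimate for this step is -24.0 kcal/mol: a gap of 0.4 kcal/mol to the computed -23.6 kcal/mol, inside the class's margin of 1.1 kcal/mol; the nearer estimate is the class's.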